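How high is the barrier for this step on gold? We turn to the board and draw it. `[Au+:3]<-1(<-[P:2](C)(C)C)<-[C:1](c2c(ncc3[nH]c4c(NC(CCCC)=O)cccc4c32)[NH2:4])#[C:5]1C>>[Au:3](<-[P:2](C)(C)C)[C:1]1=[C:5](C)[NH2+:4]c2c1c1c(cn2)[nH]c2c1cccc2NC(CCCC)=O`. OrbMol v2 (a neural network potential) provided structures and energies. We read a fused core of benzene, pyrrole and pyridine rings, with a pentanamide group on the benzene ring. On the pyridine ring, neighbouring carbons carry the amino group N4 and the alkyne C1-C5, and C5 ends in a methyl group. The step is the attack of an ortho heteroatom on an aryl alkyne bound to gold. We look at the metal next. In the starting complex Au3 bears trimethylphosphine. An arrow in the drawing marks a ligand atom that lends electrons to the metal, and neighbouring carbons with arrows are held side-on as one unit. Here the side-on unit is C1 and C5, and in the final form Au3 sits on C1 alone, with P2 still on the metal. As the drawing has it, C5-N4 forms while Au3-C5 breaks. N4 becomes a member of a new five-membered ring with C1 and C5, and it carries the positive charge in the final drawing. The system is a cation with one charge, taken without a counterion.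

The drawing leaves us some questions. How far apart are C5 and N4 at the saddle? Does Au3 slide onto C1 before N4 arrives? How far does the alkyne stretch, and how wide does the angle at C1 open? We take the three points in turn. At the transition state C5-N4 is 2.30 Å, in the second minimum 1.50 Å. In the first minimum Au3-C5 is 2.30 Å, at the saddle point 2.65 Å, in the second minimum 3.01 Å. Au3-C1 reads 2.12 Å in the transition structure, against 2.32 Å in the first minimum and 2.07 Å in the second minimum. C1-C5 measures 1.26 Å at the transition state, against 1.23 Å in the first minimum and 1.34 Å in the second minimum. The angle Au3-C1-C5 reads 100° at the saddle, against 74° in the first minimum and 123° in the second minimum. The angle P2-Au3-C1 goes from 174° at the transition state to 179° in the second minimum.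

Now we turn to the energies. OrbMol v2 imitates ωB97M-V/def2-TZVPD; a small network taught at that level on similar steps corrected the electronic energies. Zero-point energy is left out of the electronic energies. The scale is gas-phase electronic energy, from the starting form. We face a climb of 19.1 kcal/mol to the saddle point. The barrier belongs to a single initial conformer. Counted from the start, the final form is 6.8 kcal/mol lower.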